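The forecaster thought at once of the tertiary centre that bears the acetate. The step as drawn is `[C:1]([O:8][C:4](C)=[O:2])(C)(/C=C/C=C(/COC(=O)C)[C@H]1CC[C@@]2([C@@H](CC[C@@]([C@@H]1C(=O)OC)(O)C2)O)C)[CH3:3]>>[C@@H]1(/C(=C\C=C\[C:1](C)=[CH2:3])COC(=O)C)[C@H]([C@@]2(C[C@@](C)([C@H](O)CC2)CC1)O)C(OC)=O.[C:4]([OH:2])(=[O:8])C`. As drawn, the step is a loss of acetic acid from an acetate. In the reactant, C1 carries two methyl groups, the acetate oxygen O8 and the diene chain. C3 is one of those methyl groups, and H3 is one of its hydrogens. O2 is the carbonyl oxygen on C4. As drawn, O2-H3 forms; C1-O8 and C3-H3 break; C1-C3 and O8-C4 become double bonds; C4-O2 becomes a single bond.

The forecaster judged C1 to be allylic as well as tertiary. It reasoned that the carbon-oxygen bond would run ahead of the proton transfer. It pictured a transition state like a tight ion pair, with cationic charge on C1 and acetate-like charge on the carboxyl group. The diene chain should spread that charge, and the tertiary centre should stabilise it further. Both effects should put the barrier below that of a simple primary or secondary acetate and somewhat below that of a plain tertiary one. The acetoxymethyl substituent was thought to be mildly electron-withdrawing and should offset this slightly. The ring and its hydroxyl groups were thought to be too remote to matter much.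

For the geometry, the forecaster reasoned that the proton need not have moved across in full. The carboxylate-like oxygen O2 should pull on H3 all the same. H3 was thought to lie between C3 and O2, somewhat closer to carbon. The forecaster expected a stretched C3-H3 bond and a partly made O2-H3 bond.

Now for the calculation. The source of both geometries and energies is a neural network potential named OrbMol v2. The potential approximates ωB97M-V with def2-TZVPD. Every electronic energy carries a correction from a small network trained on like steps at the potential's target DFT level. For the energies, the measure is gas-phase electronic energy, from the reactant-side minimum. The energy balance of the step comes to a reaction energy of 6.2 kcal/mol between the path's two minima, with the products still together as one complex. The computation returns a barrier that comes to 41.4 kcal/mol. The blind guess of 35.0 kcal/mol for the barrier ended up 6.4 kcal/mol too low. The barrier comes from one starting conformer.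

Next come the bonds around C1 and C4. The bond orders are of Wiberg's kind, from GFN2-xTB. The carbon-oxygen bond at C1 shows C1-O8 of length 1.47 Å at the path's start and a C1-O8 distance of 2.26 Å at the saddle. The saddle point carries a C1-O8 bond order of 0.16 and a C1-C3 bond order of 1.29. The acetate carbon C4 has an O8-C4 bond order of 1.50 and a C4-O2 bond order of 1.43.

That leaves H3, with a C3-H3 bond order of 0.58 and an O2-H3 bond order of 0.24. On the carbon side, the optimised structures have a C3-H3 separation of 1.09 Å at the reactant end of the path and a C3-H3 distance of 1.23 Å in the transition structure. The forecast of 1.25 Å for C3-H3 proved 0.02 Å too long. On the oxygen side stand an O2-H3 distance of 1.46 Å at the saddle and an O2-H3 distance of 0.98 Å at the product end. The blind forecast of 1.38 Å for O2-H3 in the transition structure lay 0.08 Å too short. The electronic energies hold no zero-point energy, and a hydrogen moves in this step.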